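`CC(=O)OC[C:8]1=[CH:4][C@H:6](C)[S:3](=O)(=O)[CH2:2]1>>CC(=O)OC[C:8](/[CH:4]=[CH:6]/C)=[CH2:2].O=[S:3]=O`

`COC(=O)O[C:8]1=[CH:4][C@H:6](C)[S:3](=O)(=O)[CH2:2]1>>COC(=O)O[C:8](/[CH:4]=[CH:6]/C)=[CH2:2].O=[S:3]=O`

As drawn, from left to right, either reaction is a cheletropic loss of sulfur dioxide from a 3-sulfolene to a diene.

The single change between the two structures is the group on C8: the acetoxymethyl member carries an acetoxymethyl group there and the methoxycarbonyloxy member a methoxycarbonyloxy group. In the acetoxymethyl member a methylene carbon links C8 to the oxygen of an acetate ester. In the methoxycarbonyloxy member an oxygen is bonded directly to C8, and that oxygen carries a carbonyl carbon with a methoxy group. Each starting material is a five-membered ring of four carbon atoms and one sulfur atom. The ring runs from S3 to C2, a methylene carbon, then to C8, C4 and C6, and back to S3. C8 and C4 share the ring's double bond, C6 bears a methyl group and S3 bears two oxygen atoms. Two bonds break, C6-S3 and C2-S3. C6-C4 rises to a double bond, C8-C2 rises to a double bond, and C4-C8 drops to a single bond. The changed group stands on C8, which keeps all its neighbours and lies next to C2, an atom that loses its bond to sulfur. The products are sulfur dioxide and an open-chain diene, with the group still on C8, a methylene end at C2 and the methyl group on C6.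

One set of geometries, from the gas phase, serves both media; the numbers compared are electronic energies at B3LYP-D3(BJ)/def2-SVP; which barrier is the lower is said only for gaps over 1.0 kcal/mol; the zero of both barriers is the reactant at its lowest located minimum.

In the gas phase the calculation gives 16.2 kcal/mol for the acetoxymethyl member and 19.2 kcal/mol for the methoxycarbonyloxy member: the acetoxymethyl member has the lower barrier, by 3.0 kcal/mol.

In a conductor-like polarizable continuum model of acetonitrile one finds a barrier of 18.6 kcal/mol for the acetoxymethyl member and of 18.3 kcal/mol for the methoxycarbonyloxy member; at 0.3 kcal/mol apart the two are too close to call.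

Set against the gas phase, the conductor-like model of acetonitrile moves the acetoxymethyl member's barrier by +2.4 kcal/mol and the methoxycarbonyloxy member's by -0.9 kcal/mol; the methoxycarbonyloxy member's barrier less the acetoxymethyl member's makes a gap of +3.0 kcal/mol before the change and of -0.3 kcal/mol after, a move of 3.3 kcal/mol.

Among 397 counted pairs that 293 reactions of the class form, barriers move by 0.9 kcal/mol in the median, gaps by 0.7 kcal/mol, each taken without its sign; in eight of ten pairs the gap moves by 1.5 kcal/mol at most; among the 225 pairs with a called gap in the gas phase the order is the same in the conductor-like model of acetonitrile for 173, the other way round for 1 and too close to call for 51; the count takes in this pair too.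

Where a further pair of the class comes in, take the gap in the gas phase as the estimate of the gap in the conductor-like model of acetonitrile, usually to within 1.5 kcal/mol; against a gap's 0.7 kcal/mol, a barrier's own median move is 0.9 kcal/mol: more, but not twice as much; what is counted is what the change of medium does to a pair's gap, not the error of the continuum model.

The gap of this pair moves by 3.3 kcal/mol, which lies beyond the 1.5 kcal/mol that covers eight cases of ten; and the order that is called in the gas phase cannot be called in the conductor-like model of acetonitrile.

How often such an estimate holds was counted on some computed cases of the class; for further cases it may hold less often.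

B3LYP-D3(BJ)/def2-SVP puts the gas-phase barriers too low: on the same geometries ωB97M-V/def2-TZVP gives 30.7 kcal/mol for the acetoxymethyl member and 31.9 kcal/mol for the methoxycarbonyloxy member. In acetonitrile, by the same solvent shifts as above, they become 33.1 kcal/mol for the acetoxymethyl member and 31.0 kcal/mol for the methoxycarbonyloxy member, so there the methoxycarbonyloxy member has the lower barrier.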